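`CO[C@@H:7]1[C:3](=O)[CH:6]=[C:9]1O[Si](C)(C)C>>CO/[CH:7]=[C:9](/O[Si](C)(C)C)[CH:6]=[C:3]=O`

`CO[C@H:7]1[C:3](=O)[CH:6]=[C:9]1C1CCCC1>>CO/[CH:7]=[C:9](/C1CCCC1)[CH:6]=[C:3]=O`

One class holds both reactions shown: taken from left to right as drawn, either one is an electrocyclic ring opening of a cyclobutenone to a vinylketene.

The single change between the two structures is the group on C9: a trimethylsiloxy group, attached through its oxygen, in the trimethylsiloxy member, and a cyclopentyl ring, attached through one of its carbons, in the cyclopentyl member. On the left-hand side of each reaction stands a four-membered carbocycle of C3, C6, C9 and C7. C3 carries the ketone oxygen, C7 carries a methoxy group and a hydrogen, and C6 and C9 share the ring's double bond. On the right-hand side stands an open chain of these four carbons, in the sequence C7, C9, C6, C3, with the methoxy group at C7 and the ketene end at C3. In both reactions the C3-C7 bond breaks, and no bond joins two atoms that are unbonded on the left-hand side. The C3-C6 bond rises to a double bond, and on the right-hand side C3 carries two double bonds, to C6 and to its oxygen. The C9-C7 bond rises to a double bond, and the C6-C9 bond drops to a single bond. The changed group sits directly on C9, an atom whose bonds change: a ring atom on the left-hand side, and a chain atom bonded to C7 and C6 on the right-hand side.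

The reaction energies compared are electronic ones, from the single level B3LYP-D3(BJ)/def2-SVP; right-hand side less left-hand side, taken between the reactant and the product, each at its lowest located minimum: that is either member's reaction energy; which member has the lower, that is the more negative, reaction energy is said only for differences above 1.0 kcal/mol; the four numbers rest on the structures optimised in the gas phase. Taken in the gas phase, the reaction energy is 3.7 kcal/mol in the trimethylsiloxy member's case and -4.0 kcal/mol in the cyclopentyl member's; the two differ by 7.7 kcal/mol, with the cyclopentyl member the lower. The reaction energies in a conductor-like polarizable continuum model of toluene are 4.7 kcal/mol (the trimethylsiloxy member) and -3.5 kcal/mol (the cyclopentyl member): a difference of 8.2 kcal/mol, and the cyclopentyl member lies lower. The difference, the cyclopentyl member's reaction energy less the trimethylsiloxy member's, is itself a reaction energy: that of a formal exchange, the cyclopentyl member's reaction run forwards and the trimethylsiloxy member's run backwards. The step from the gas phase to the conductor-like model of toluene changes the reaction energy of the trimethylsiloxy member by +1.0 kcal/mol and that of the cyclopentyl member by +0.5 kcal/mol; the difference was -7.7 kcal/mol and becomes -8.2 kcal/mol: a change of 0.5 kcal/mol. The count for this class covers 275 pairs built from 256 reactions: this change of medium shifts a reaction energy by 1.0 kcal/mol and the difference within a pair by 0.3 kcal/mol, median sizes; in eight pairs out of ten the difference changes by at most 0.5 kcal/mol; a lower member can be named in the gas phase in 198 pairs: in the conductor-like model of toluene the same member is lower in 188, the other in none, and the call is too close in 10; this pair was itself counted. If the pair is a new one of this class, no correction is applied: the difference in the gas phase is taken over in the conductor-like model of toluene, and eight times out of ten that misses by 0.5 kcal/mol or less; of the 198 ranked pairs the ranking survives in 188; one reaction energy alone shifts by 1.0 kcal/mol in the median, at least double the 0.3 kcal/mol of a difference; agreement between the two settings is counted; the accuracy of the continuum model is a separate matter. For this pair the rule is off by 0.5 kcal/mol, a miss within the 0.5 kcal/mol that covers eight pairs in ten; in the gas phase as in the conductor-like model of toluene, the lower reaction energy belongs to the cyclopentyl member.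

How often such an estimate holds was counted on some computed cases of the class; for further cases it may hold less often.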